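Notes to self. In `C[CH:7](C)[NH:3][CH2:5]O>>C[C-:7](C)/[NH+:3]=[CH:5]/O.[H][H]` an isopropyl group and a hydroxymethyl group sit on the same nitrogen, N3, and N3 carries a hydrogen of its own. The steps classed with this one are steps that start from one molecule, taken from two public data sets and computed anew; they share one pattern of bonds with it: a hydrogen-hydrogen bond forms, two carbon-hydrogen bonds break and a carbon-nitrogen single bond becomes a double bond. Of a structure only the changing bonds, and which of them have an atom in common, decide on membership; 7 non-hydrogen atoms is the largest member's size.

C7 is the methine carbon of the isopropyl group: it holds two methyl groups, the hydrogen H7 and the bond to N3. C5 is the carbon of the hydroxymethyl group: it holds the hydroxyl oxygen, the bond to N3 and two hydrogens, of which H5 is the reacting one. No atom of the reactant, `C[CH:7](C)[NH:3][CH2:5]O`, bears a formal charge. The two reacting hydrogens sit on different carbons, one on each side of N3, and the chain C7, N3, C5 links them. At the saddle point the reacting atoms form a ring of five atoms: H7, C7, N3, C5 and H5. C7-H7 breaks, C5-H5 breaks and H7-H5 forms, which gives dihydrogen, `[H][H]`. C5-N3 rises to a double bond. In the other product, `C[C-:7](C)/[NH+:3]=[CH:5]/O`, C7 now bears a formal negative charge in place of H7, N3 a formal positive charge, and C5 one hydrogen beside its hydroxyl group.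

One level throughout, B3LYP-D3(BJ)/def2-SVP, geometries and harmonic frequencies included; 298.15 K, an ideal gas at 1 atm; in this class one molecule passes through the saddle point; each barrier is taken from the minimum at the reactant end of the path. To reach a free energy of activation the electronic barrier is corrected for zero-point energy, for thermal enthalpy and, through minus the temperature times its change, for entropy. In free energy the barrier of this step reads 61.6 kcal/mol, in electronic energy 67.2 kcal/mol: they differ by the correction, -5.6 kcal/mol. Among 40 steps of this class the correction runs from -6.7 kcal/mol to -4.6 kcal/mol in four cases of five, with -5.8 kcal/mol as its median; the step told here lies inside that range. With only the electronic barrier of a further step in hand: take off 5.8 kcal/mol, keep 1.2 kcal/mol as margin; at least four of five counted steps lay inside. Here: 61.4 kcal/mol with the median correction, 61.6 kcal/mol by the calculation: 0.2 kcal/mol apart, inside the margin. This step's electronic barrier is better taken from ωB97M-V/def2-TZVP, which on the same geometries gives 77.0 kcal/mol.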